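Let us put on the board what the forecaster could see, and what it could not. It saw the open chain `C[CH:6](O)NC[C:7](=O)[OH:2]`, the two products `CC1(O)NCC1=O` and `O`, and the list of bonds that change. It saw no energy, no length and no bond order from the calculation.

We read the drawing for ourselves. C6 carries a methyl group, a hydroxyl group, the nitrogen and H6. The nitrogen is joined through a methylene group to C7, the carbon of the carboxylic acid, and O2 is the hydroxyl oxygen of that acid. In the product C6 is joined to C7, so a four-membered ring closes, made of C6, the nitrogen, the methylene carbon and C7. H6 and O2 leave as water. In labels: C6-C7 forms and O2-H6 forms, while C6-H6 breaks and C7-O2 breaks. With labels the whole step is `C[CH:6](O)NC[C:7](=O)[OH:2]>>C[C:6]1(O)NC[C:7]1=O.[OH2:2]`. The reacting atoms C6, H6, O2 and C7 themselves form a ring of four atoms at the transition state.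

Now the forecaster's line of thought. The forecaster reasoned, mistakenly, that H6 would have to leave C6 formally as a hydride toward an oxygen that is itself departing; formally it moves to that oxygen as a proton. To the forecaster this supposed hydride transfer was an electronically poor arrangement. It reasoned that a hydrogen transfer across four centres would be forced into a tight geometry, and that this should cost a great deal of energy. Still picturing a hydride, the forecaster thought that the methyl and hydroxyl groups on C6 would help as the hydrogen leaves, but it expected this help to fall short of the cost. The forecaster judged that the small-ring product would lie above the open acid in energy, and it inferred that the transition state should therefore lie toward the product side. With that position it expected C6-H6 to be stretched at the saddle point, and it expected O2-H6 to be fairly short there already.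

We turn to the optimised saddle point, and we begin with the hydrogen on its way. At the start of the path we have a C6-H6 distance of 1.11 Å at the reactant end of the path. The saddle point shows a C6-H6 distance of 1.55 Å at the transition state. On that breaking bond, the forecast of 1.40 Å for C6-H6 is 0.15 Å shorter than the calculated value and counts as a hit. The other side of the same hydrogen is the contact to oxygen, where the geometry has an O2-H6 distance of 1.17 Å. The forecast of 1.25 Å for O2-H6 is 0.08 Å longer than the calculated value and counts as a hit. For the heavy atoms of the ring of four, the same structure has a C6-C7 distance of 2.05 Å and a C7-O2 distance of 1.75 Å.

How far has each bond come? A word on the bookkeeping: the charges are IAO charges and the bond orders are of Wiberg's kind, in the IAO basis, at B3LYP-D3(BJ)/def2-SVP. For the bond from carbon to hydrogen, C6-H6 has made 72% of its change in bond order at the transition state. For the new bond between the two carbons, C6-C7 has made 40% of its change in bond order. Between these two, at the transition state, C6-H6 is further along than C6-C7. For the pair at oxygen, C7-O2 has made 56% of its change in bond order at the transition state, and O2-H6 has made 51% of its change in bond order. In the calculation at the transition state, C7-O2 and O2-H6 are about equally far along. Over the whole ring of reacting atoms, on average the four forming and breaking bonds stand at 55% of their change in bond order at the transition state. That brings us to where the saddle point lies on the path: the blind forecast that the transition state would be late does not hold: the saddle point is central.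

What remains on the board is the height of the climb. The convention comes before any energy: barriers are counted from the minimum at the reactant end of the path; unless something else is named they are given in electronic energy, in the gas phase, at M06-2X/def2-TZVP//B3LYP-D3(BJ)/def2-SVP. From one end of the path to the other, we find a 36.1 kcal/mol reaction energy in electronic energy between the minima at the two ends of the path at M06-2X/def2-TZVP//B3LYP-D3(BJ)/def2-SVP in the gas phase. For the saddle point itself, the computed result is a 92.0 kcal/mol barrier in electronic energy above the minimum at the reactant end of the path at M06-2X/def2-TZVP//B3LYP-D3(BJ)/def2-SVP in the gas phase. Against this number, the blind forecast of 78.0 kcal/mol for the barrier in electronic energy above the minimum at the reactant end of the path at M06-2X/def2-TZVP//B3LYP-D3(BJ)/def2-SVP in the gas phase lies 14.0 kcal/mol under the calculated value.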